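A: Start with the bonds. In `C/[C:4](O)=[C:5](N)\[CH:3]=[CH:6]/N` one new bond is needed: C4-C6 forms. C4-C5 drops to a single bond, C5-C3 rises to a double bond, and C3-C6 drops to a single bond. The result is `C[C@:4]1(O)[C@@H:6](N)[CH:3]=[C:5]1N`.

B: Let me read the labels. C4 bears the methyl and the hydroxyl group, C5 an amino group, C3 a hydrogen, and C6 a hydrogen and the other amino group. The chain runs C4, C5, C3, C6, and its two ends join.

A: Yes. At the saddle point the reacting atoms form a ring of four atoms, and all four changes belong to the same step.

B: At which level were the geometries found?

A: The saddle point and the minima on both sides were optimised at B3LYP-D3(BJ)/def2-SVP in the gas phase. The other levels are single points on those geometries.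

B: Then two questions are open. How high is the climb at the geometry's own level? And how does the number move when the level changes?

A: The convention comes before any energy: barriers are counted from the minimum at the reactant end of the path; unless something else is named they are given in electronic energy, in the gas phase, at B3LYP-D3(BJ)/def2-SVP. For the ring closure the calculation gives a barrier of 44.0 kcal/mol in electronic energy above the minimum at the reactant end of the path at B3LYP-D3(BJ)/def2-SVP in the gas phase.

B: What do the other two levels give for the barrier?

A: With the energy evaluated again, the calculation gives a barrier of 48.2 kcal/mol in electronic energy above the minimum at the reactant end of the path at M06-2X/def2-TZVP//B3LYP-D3(BJ)/def2-SVP in the gas phase. The third evaluation gives a barrier of 46.1 kcal/mol in electronic energy above the minimum at the reactant end of the path at ωB97M-V/def2-TZVP//B3LYP-D3(BJ)/def2-SVP in the gas phase.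

B: And where does the cyclobutene product lie against the open chain?

A: For the geometry's own level the calculation gives an 11.4 kcal/mol reaction energy in electronic energy between the minima at the two ends of the path at B3LYP-D3(BJ)/def2-SVP in the gas phase. Next comes a 10.0 kcal/mol reaction energy in electronic energy between the minima at the two ends of the path at M06-2X/def2-TZVP//B3LYP-D3(BJ)/def2-SVP in the gas phase. The third value is a 7.4 kcal/mol reaction energy in electronic energy between the minima at the two ends of the path at ωB97M-V/def2-TZVP//B3LYP-D3(BJ)/def2-SVP in the gas phase.

B: Back to the barrier. What are the shifts against the geometry's own level, in the same order?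

A: By the calculation, in electronic energy in the gas phase, the change from B3LYP-D3(BJ)/def2-SVP to M06-2X/def2-TZVP//B3LYP-D3(BJ)/def2-SVP raises the barrier, counted from the minimum at the reactant end of the path, by 4.2 kcal/mol.

B: And the remaining one?

A: By the calculation, in electronic energy in the gas phase, the change from B3LYP-D3(BJ)/def2-SVP to ωB97M-V/def2-TZVP//B3LYP-D3(BJ)/def2-SVP raises the barrier, counted from the minimum at the reactant end of the path, by 2.1 kcal/mol.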